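We begin with what the forecaster could see: the structures, the bonds that change, the level, the medium and the question. It could not see a single number from the calculation, neither an energy nor a distance. So let us put the reaction on the board as it saw it: `C[C:9](C)(C)[NH:1][CH2:6][N:5]=O>>C[C:9](C)(C)[N:5]=O.[NH:1]=[CH2:6]`.

Read it from the left. C9 is the central carbon of the tert-butyl group, and it sits on the amine nitrogen N1. N1 is joined to the methylene carbon C6, and C6 carries the nitroso nitrogen N5. On the right, the tert-butyl group sits on N5, and N1 and C6 leave as a separate small molecule. C9-N5 forms, C9-N1 and C6-N5 break, and C6-N1 rises to a double bond. The reacting atoms C9, N1, C6 and N5 make up a ring of four atoms at the transition state.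

The forecaster reasoned that a saturated carbon shifting between two nitrogens would have no low-energy orbital pathway. It expected C9 to pass through a flattened, partly cationic geometry. The forecaster thought that the tertiary substitution on C9 would help to carry that positive character. It judged that a gas-phase, uncatalysed four-centre process would still cost a great deal of energy. For the geometry, the forecaster pictured C9 roughly midway between the two nitrogens. Both of its partial bonds should be stretched beyond a normal single bond. C6-N5 should stretch less than those contacts because the fragment it leaves would gain double-bond character. The forecaster concluded that the transition state would be central, with all three changing bonds partly formed or partly broken at once.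

Now we open the calculation, and one convention belongs on the board: unless something else is named, an energy here is an electronic energy at ωB97M-V/def2-TZVP on geometries from B3LYP-D3(BJ)/def2-SVP in the gas phase, and a barrier is counted from the minimum at the reactant end of the path. The step as a whole comes with a reaction energy in electronic energy between the minima at the two ends of the path at ωB97M-V/def2-TZVP//B3LYP-D3(BJ)/def2-SVP in the gas phase that comes to 11.8 kcal/mol. For the climb itself, the barrier in electronic energy above the minimum at the reactant end of the path in the gas phase, always with the saddle point and the minima on both sides as optimised at B3LYP-D3(BJ)/def2-SVP, comes to 64.8 kcal/mol at B3LYP-D3(BJ)/def2-SVP, 75.2 kcal/mol at M06-2X/def2-TZVP and 74.1 kcal/mol at ωB97M-V/def2-TZVP. The blind forecast of 48.0 kcal/mol for the barrier in electronic energy above the minimum at the reactant end of the path at ωB97M-V/def2-TZVP//B3LYP-D3(BJ)/def2-SVP in the gas phase came out 26.1 kcal/mol too low.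

Next we go to the saddle point, which has a single imaginary frequency of 317i cm-1. Let us take the bonds one at a time. The new bond ends with a C9-N5 distance of 1.51 Å at the product end of the path, and the saddle point has a C9-N5 distance of 2.30 Å at the transition state. The forecast of 2.15 Å for C9-N5 came out 0.15 Å too short, which counts as a hit. The bond between C6 and N5 starts with a C6-N5 distance of 1.52 Å at the reactant end of the path, and the saddle point has a C6-N5 distance of 1.60 Å at the transition state. The forecast of 1.95 Å for C6-N5 came out 0.35 Å too long. The bond that C9 leaves starts with a C9-N1 distance of 1.47 Å at the reactant end of the path, and the saddle point has a C9-N1 distance of 2.42 Å at the transition state. Setting the two contacts to C9 side by side, C9-N1 at the transition state, 2.42 Å, is longer than C9-N5, 2.30 Å.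

What moves in the imaginary mode? C9-N1 makes up 56% of the stretching of the three forming and breaking bonds in the imaginary mode. Beside it, C9-N5 makes up 32% of the stretching of the three forming and breaking bonds in the imaginary mode, and C6-N5 makes up 12% of the stretching of the three forming and breaking bonds in the imaginary mode.

One more convention before we compare the bonds by their electrons: charges are IAO charges and bond orders are Wiberg bond orders in the IAO basis, at B3LYP-D3(BJ)/def2-SVP. Two nitrogens deserve a look at both points of the path. On N1 we have a charge of -0.39 e on N1 at the reactant end of the path and a charge of -0.48 e on N1 at the transition state. On N5 we have a charge of 0.06 e on N5 at the reactant end of the path and a charge of 0.10 e on N5 at the transition state.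

How far has each bond come? At the saddle point we read a bond order of 0.30 for C9-N5 and a bond order of 0.32 for C9-N1. The two bonds around C6 carry a bond order of 0.77 for C6-N5 and a bond order of 1.20 for C6-N1. Let us write these as progress: C9-N5 stands at 32% of its change in bond order, and C9-N1 stands at 67% of its change in bond order. For the remaining breaking bond, C6-N5 stands at 16% of its change in bond order. On average the three forming and breaking bonds stand at 38% of their change in bond order. As to the look of the saddle point, the blind forecast that the transition state would be central does not hold: the transition state is early.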